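Which bonds have to be made and broken in `CC[C:9](C(=[OH+])/[CH:8]=[CH:3]/Cl)=[CH2:7]>>CC[C+:9]1C(O)=[CH:8][C@H:3](Cl)[CH2:7]1`?

The step drawn here, read from left to right, is a Nazarov cyclisation.

One bond forms: C7-C3 joins two carbons that have no bond between them in the reactant. None is drawn as broken outright. C7-C9 drops to a single bond, and C8-C3 drops to a single bond.

What is the reactant? It is an open chain, a protonated ketone, with the positive formal charge on the oxygen, which carries one hydrogen. The carbon bearing this oxygen holds two alkenyl groups. On one side stands C9, which bears an ethyl group and is double-bonded to C7. On the other side stands C8, which bears one hydrogen and is double-bonded to C3. That double bond is drawn trans.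

What sits at the two atoms that become joined? C7 is a methylene end with two hydrogens. C3 bears one hydrogen and one chlorine atom.

What is new in the product? A five-membered carbon ring closes through C9, the carbon bearing oxygen, C8, C3 and C7. C3 is now a drawn stereocentre, with its chlorine and hydrogen in place, and C7 is a ring methylene. The positive formal charge has moved to C9, which bears the ethyl group. The oxygen is now a hydroxyl group, its bond to carbon drawn single, and the carbon holding it is double-bonded to C8.

Both barriers count from the reactant at its lowest located minimum, at B3LYP-D3(BJ)/def2-SVP in the gas phase, with geometries and harmonic frequencies of that level; in this class one molecule passes through the saddle point. The energy that vibrations keep at absolute zero, the zero-point energy, differs between starting point and saddle point: that difference is added. In electronic energy 18.1 kcal/mol, with zero-point energy 17.2 kcal/mol: this reaction's correction comes to -0.9 kcal/mol. 133 reactions of the class are counted: their median correction is -0.8 kcal/mol, and four of five run from -1.0 kcal/mol to -0.5 kcal/mol. A margin of 0.3 kcal/mol around the electronic barrier less 0.8 kcal/mol took in at least four in five of these reactions: keep it for a further reaction. What the median correction gives here, 17.3 kcal/mol, misses the computed 17.2 kcal/mol by 0.1 kcal/mol: inside the margin.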